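Which bonds change in `O=[C:6]=[CH:4]F.CCC[CH:8]=[O:2]>>CCC[C@@H:8]1[C@H:4](F)[C:6](=O)[O:2]1`, and how high is the barrier of this step?

Start with the two partners as drawn. In the ketene `O=[C:6]=[CH:4]F`, C4 carries a fluorine and a hydrogen and is doubly bonded to C6. C6 is the central carbon of the ketene: it has a double bond to C4 and another to its own oxygen, and it carries no hydrogen. In the aldehyde `CCC[CH:8]=[O:2]`, C8 carries a propyl chain and a hydrogen and is doubly bonded to O2. Each partner therefore brings one double bond to the step: C4-C6 from the ketene and C8-O2 from the aldehyde.

Now the product `CCC[C@H:8]1[O:2][C:6](=O)[C@H:4]1F`. It holds every atom of both partners, and nothing leaves. Its four-membered ring is built from O2, C8, C4 and C6: O2 is bonded to C8, C8 to C4, C4 to C6, and C6 back to O2. The fluorine stays on C4, the propyl chain stays on C8, and the oxygen of the ketene stays on C6 as a carbonyl group outside the ring.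

Reading the two sides against each other gives the bond changes. C4-C8 forms and joins the two carbon skeletons, and C6-O2 forms and closes the ring, both in the same step. C4-C6 drops to a single bond, and C8-O2 drops to a single bond. Counting neighbours gives the same account: C4 and C8 each go from three neighbours to four, C6 from two to three, and O2 from one to two. The product as drawn has a defined configuration at C4 and at C8.

How high is the barrier to this ring closure?

Energies are electronic, at B3LYP-D3(BJ)/def2-SVP; the barrier is counted from the complex of the two partners; each number in a solvent rests on single points at the gas-phase geometries and is set against the gas phase; 0.5 kcal/mol or less counts as about the same. The calculation finds a barrier of 14.8 kcal/mol in the gas phase for this step. In acetonitrile the conductor-like model lowers the barrier by 1.2 kcal/mol and SMD lowers it by 1.9 kcal/mol. In toluene the conductor-like model lowers the barrier by 0.6 kcal/mol and SMD lowers it by 1.1 kcal/mol. Acetonitrile leaves the barrier 0.6 kcal/mol below where toluene leaves it, both in the conductor-like model. By charge is meant the IAO charge. The labelled atoms as drawn are C4 and C6 of the ketene and C8 and O2 of the aldehyde; at them C4-C8 and C6-O2 form, and C4-C6 and C8-O2 each drop to a single bond. The labelled atoms bear about as much charge, whatever its sign, at the transition state as at the reactant end of the path. Of every 100 steps computed alike whose labelled atoms bear about as much charge, signs aside, at the transition state, acetonitrile in the conductor-like model lowers the barrier in 51, leaves it about the same in 33 and raises it in 16: this step is one of the 51 with the lower barrier; in SMD acetonitrile lowers this step's barrier.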